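Bonds first: in `C[B:1](C)[CH2:4]/[CH:2]=[CH:3]/c1ccc(Br)cc1>>C[B:1](C)[C@@H:3](c1ccc(Br)cc1)[CH:2]=[CH2:4]`, B1-C3 forms and B1-C4 breaks. C2-C3 drops to a single bond, and C4-C2 rises to a double bond. Boron keeps its two methyl groups, and C3 keeps its bromophenyl ring. As drawn, from left to right, this step is a 1,3-borotropic shift of an allylboron compound.

How high is the barrier of this step? And which number does that word mean, when one saddle point can be quoted in several ways? A convention comes first: the level is ωB97M-V/def2-TZVP//B3LYP-D3(BJ)/def2-SVP in the gas phase and the energies are given in electronic energy, unless something else is named; a barrier is counted from the reactant at its lowest located minimum. On that footing, the calculation finds a barrier of 12.9 kcal/mol in electronic energy above the reactant at its lowest located minimum at ωB97M-V/def2-TZVP//B3LYP-D3(BJ)/def2-SVP in the gas phase.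

What happens when vibrations enter the count? Zero-point energy is the vibrational energy that a molecule keeps even in its lowest state. With this term included, the step has a barrier of 13.7 kcal/mol in electronic energy with zero-point energy above the reactant at its lowest located minimum at ωB97M-V/def2-TZVP//B3LYP-D3(BJ)/def2-SVP in the gas phase. At the geometry level, going from electronic energy to electronic energy with zero-point energy at B3LYP-D3(BJ)/def2-SVP in the gas phase moves the barrier, counted from the reactant at its lowest located minimum, by 0.7 kcal/mol, which counts as about the same.

Where does enthalpy place the saddle point? Here the step shows a barrier of 12.7 kcal/mol in enthalpy above the reactant at its lowest located minimum at ωB97M-V/def2-TZVP//B3LYP-D3(BJ)/def2-SVP in the gas phase. Going from electronic energy to enthalpy at B3LYP-D3(BJ)/def2-SVP in the gas phase moves the barrier, counted from the reactant at its lowest located minimum, by 0.2 kcal/mol, which counts as about the same.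

And free energy? The harmonic treatment gives a barrier of 16.5 kcal/mol in free energy (harmonic, 1 atm) above the reactant at its lowest located minimum at ωB97M-V/def2-TZVP//B3LYP-D3(BJ)/def2-SVP in the gas phase. Going from electronic energy to free energy (harmonic, 1 atm) at B3LYP-D3(BJ)/def2-SVP in the gas phase raises the barrier, counted from the reactant at its lowest located minimum, by 3.6 kcal/mol.

What do the low modes do to that number? Treating them after Grimme gives a barrier of 15.2 kcal/mol in free energy (low modes after Grimme, 1 atm) above the reactant at its lowest located minimum at ωB97M-V/def2-TZVP//B3LYP-D3(BJ)/def2-SVP in the gas phase. Going from electronic energy to free energy (low modes after Grimme, 1 atm) at B3LYP-D3(BJ)/def2-SVP in the gas phase raises the barrier, counted from the reactant at its lowest located minimum, by 2.2 kcal/mol.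

Does the standard state matter for this step? The harmonic treatment now gives a barrier of 16.5 kcal/mol in free energy (harmonic, 1 M) above the reactant at its lowest located minimum at ωB97M-V/def2-TZVP//B3LYP-D3(BJ)/def2-SVP in the gas phase. The treatment after Grimme gives a barrier of 15.2 kcal/mol in free energy (low modes after Grimme, 1 M) above the reactant at its lowest located minimum at ωB97M-V/def2-TZVP//B3LYP-D3(BJ)/def2-SVP in the gas phase.

From where is the count made? This step has one reactant and no partner, so the zero lies on that one molecule. All the barriers so far start from its lowest minimum.

The path also has a starting point of its own. From there, the step has a barrier of 12.9 kcal/mol in electronic energy above the minimum at the reactant end of the path at ωB97M-V/def2-TZVP//B3LYP-D3(BJ)/def2-SVP in the gas phase.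

Where does the step lead? The step shows a reaction energy of 5.9 kcal/mol in electronic energy between the minima at the two ends of the path at B3LYP-D3(BJ)/def2-SVP in the gas phase. It also shows a reaction energy of 3.9 kcal/mol in electronic energy between the minima at the two ends of the path at ωB97M-V/def2-TZVP//B3LYP-D3(BJ)/def2-SVP in the gas phase.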